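`c1ccc([C:5]2=[N:3][C@@H:8](C3CC3)[CH2:4]2)cc1>>c1ccc([C:5](/[N:3]=[CH:8]/C2CC2)=[CH2:4])cc1`

`FC(F)(F)O[C@H:8]1[CH2:4][C:5](c2ccccc2)=[N:3]1>>FC(F)(F)O/[CH:8]=[N:3]/[C:5](c1ccccc1)=[CH2:4]`

Read from left to right, both reactions drawn here are of one class: each is a four-electron ring opening of a 1-azetine.

Both reactants carry the same four-membered ring, made up of C4, C5, N3 and C8, and the same phenyl group on C5. Within the ring, C5 and N3 are joined by a double bond, C4 is a methylene carbon linking C5 to C8, and C8 bears one hydrogen and closes the ring to N3. The change as drawn is also shared by the cyclopropyl member and the trifluoromethoxy member: C4-C8 breaks and the ring opens, with no bond forming between atoms that were unconnected. In the same step C4-C5 rises to a double bond, N3-C8 rises to a double bond, and C5-N3 drops to a single bond. The one group that is changed stands on C8, directly on an atom of the breaking bond. In the cyclopropyl member, C8 is joined to a carbon of a three-membered carbon ring. In the trifluoromethoxy member, C8 is joined to an oxygen atom, and that oxygen carries a carbon with three fluorine atoms. Each product is an open chain with a terminal methylene at C4, the phenyl group on C5, and C8 at the other end with its hydrogen and its group. The stereocentre at C8 in each reactant is absent from each product.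

A barrier means, for both members, the height above the reactant at its lowest located minimum; electronic energy and the gas phase hold for every barrier here; at 1.0 kcal/mol or less a gap counts as too close to call; no structure is optimised anew for either level: the geometries are those of B3LYP-D3(BJ)/def2-SVP.

At B3LYP/def2-SVP the barrier is 30.2 kcal/mol for the cyclopropyl member and 28.0 kcal/mol for the trifluoromethoxy member; the gap is 2.2 kcal/mol, and the lower barrier is the trifluoromethoxy member's.

The cyclopropyl member comes to a barrier of 30.1 kcal/mol at B3LYP-D3(BJ)/def2-SVP, the trifluoromethoxy member to one of 27.1 kcal/mol; the gap is 3.0 kcal/mol, and the lower barrier is the trifluoromethoxy member's.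

Going from B3LYP/def2-SVP to B3LYP-D3(BJ)/def2-SVP, the barrier of the cyclopropyl member moves by -0.1 kcal/mol, that of the trifluoromethoxy member by -0.9 kcal/mol; the gap between the two, counted as the trifluoromethoxy member's barrier less the cyclopropyl member's, changes from -2.2 kcal/mol to -3.0 kcal/mol, by 0.8 kcal/mol.

Across 399 counted pairs of 336 reactions in this class, a gap moves by 0.2 kcal/mol in the median where a barrier moves by 0.3 kcal/mol (sizes alone), and by 0.8 kcal/mol or less in eight pairs of ten; counted over the 266 pairs whose gap is called at B3LYP/def2-SVP: the same order at B3LYP-D3(BJ)/def2-SVP in 254, the other order in none, too close to call in 12; the count holds this pair too.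

If a further pair of this class is in question, the gap at B3LYP-D3(BJ)/def2-SVP is estimated as the gap at B3LYP/def2-SVP, plus or minus 0.8 kcal/mol in eight cases of ten; a barrier by itself moves by 0.3 kcal/mol in the median, more than a gap (0.2 kcal/mol) but less than twice as far; these numbers leave aside how near either level comes to the truth.

With 0.8 kcal/mol, the move of this pair's gap lies within the 0.8 kcal/mol that eight of ten keep; the trifluoromethoxy member has the lower barrier at B3LYP/def2-SVP and at B3LYP-D3(BJ)/def2-SVP alike: the order holds.

How often such an estimate holds was counted on some computed cases of the class; for further cases it may hold less often.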